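`CCS[C@H]1C[C@@H:2]2[N:7]=[N:5][C@@:4]1(C)[N:6]=[N:8]2>>CCS[C@H]1C[CH:2]=[N:7][N:5]=[C:4]1C.[N:8]#[N:6]`

`COC(=O)[C@@H]1C[C@H:2]2[N:7]=[N:5][C@:4]1(C)[N:6]=[N:8]2>>COC(=O)[C@@H]1C[CH:2]=[N:7][N:5]=[C:4]1C.[N:8]#[N:6]`

Read from left to right, both reactions drawn here are of one class: each is a retro-Diels-Alder loss of dinitrogen from the bridged adduct of an azine and an alkene or allene.

The single change between the two structures is one substituent on one ring carbon: an ethylthio group in the ethylthio member, a methoxycarbonyl group in the methoxycarbonyl member. Each reactant is a bicycle with three bridges between two bridgehead carbons. C2 carries hydrogen and C4 carries a methyl group. One bridge is N5 and N7, joined by a double bond; a second is N6 and N8, also joined by a double bond, with N5 and N6 on C4 and with N7 and N8 on C2. The third bridge holds two carbons: a methylene group on C2 and, on C4, the ring carbon with the changed group. That group sits next to C4, an atom at which a bond breaks, and no bond of its own carbon breaks. No new bond forms in either reaction; C4-N6 and N8-C2 break. N6-N8 rises to a triple bond and leaves as dinitrogen. C4-N5 rises to a double bond, C2-N7 rises to a double bond, and N7-N5 drops to a single bond. The remaining product is a six-membered ring holding two adjacent nitrogens, each doubly bonded to a carbon, and it keeps the changed group and the methyl group.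

The level and the medium stay the same throughout: B3LYP-D3(BJ)/def2-SVP, in the gas phase; either member's barrier starts from the reactant at its lowest located minimum; no structure is optimised anew for the other kind of energy: geometries and harmonic frequencies are those of B3LYP-D3(BJ)/def2-SVP; two barriers that lie 1.0 kcal/mol or less apart count as too close to call; the zero-point-corrected energy is the electronic energy plus the zero-point energy of the harmonic vibrations. The ethylthio member comes to a barrier of 10.9 kcal/mol in electronic energy, the methoxycarbonyl member to one of 9.3 kcal/mol: the two lie 1.6 kcal/mol apart, and the methoxycarbonyl member has the lower barrier. For the ethylthio member the barrier in the zero-point-corrected energy is 8.8 kcal/mol, for the methoxycarbonyl member it is 7.5 kcal/mol, a gap of 1.3 kcal/mol with the methoxycarbonyl member as the lower. The change from electronic energy to the zero-point-corrected energy moves the ethylthio member's barrier by -2.1 kcal/mol and the methoxycarbonyl member's by -1.8 kcal/mol; taken as the methoxycarbonyl member's barrier less the ethylthio member's, the gap is -1.6 kcal/mol in electronic energy and -1.3 kcal/mol in the zero-point-corrected energy, a move of 0.3 kcal/mol. For the 416 pairs counted in this class, which 385 reactions make up, the same change of the kind of energy moves a barrier by 1.9 kcal/mol in the median and a pair's gap by 0.1 kcal/mol, sizes without sign; eight of ten gaps move by 0.1 kcal/mol or less; taken over the 71 pairs whose gap is called in electronic energy: the same order in the zero-point-corrected energy in 59, the other order in none, too close to call in 12; this pair is among those counted. With a further pair of the class in view, the estimate of the gap in the zero-point-corrected energy is the gap in electronic energy, to within 0.1 kcal/mol in eight cases of ten; a barrier by itself moves by 1.9 kcal/mol in the median, at least twice as far as a gap (0.1 kcal/mol); none of these numbers says how accurate the harmonic treatment is. Here the gap moves by 0.3 kcal/mol, which is beyond the allowance of 0.1 kcal/mol; the pair's order holds: the methoxycarbonyl member has the lower barrier in electronic energy and in the zero-point-corrected energy.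

How often such an estimate holds was counted on some computed cases of the class; for further cases it may hold less often.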